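We begin with what stays the same on both sides of the step: every bond, every ring and every substituent, with the drawing at the start and the drawing at the end alike. Each shows a rotation about the bond that joins two aromatic rings, through the flat form. We want one consistent source for all three cases on this board, for the shapes as well as the energies. The origin of the coordinates and energies is a neural network potential named OrbMol v2. Now we put the molecules up, one at a time, and look at the atoms flanking each axis.

First comes `[cH:2]1[c:3](-[c:8]2[n:4]([CH2:7]C)cn[cH:1]2)[c:6]2c(ccc(c2F)C(N)=O)[nH]1`, compound P, where C8-C3 joins an imidazole ring to the pyrrole part of an indole, and the benzene part of that indole carries a fluorine and a primary amide. Of the four atoms beside the axis of compound P, C6 belongs to a fused ring, C2 bears a hydrogen, N4 bears a methylene carbon and C1 bears a hydrogen. Next comes `[CH2:11](n1c2ncnc(c2nc1)N)[c:13]1nn2c([c:10](=O)[n:15]1-[c:16]1[c:12](ccc[cH:14]1)C)c(cc2)C`, compound Q, where N15-C16 joins a fused pyrrolotriazinone to a methylphenyl ring, and an adenine unit hangs from the carbon attached to C13. Of the four atoms beside the axis of compound Q, C10 bears a carbonyl oxygen, C13 bears a methylene carbon, C14 bears a hydrogen and C12 bears a methyl group. Last comes `Cc1c[cH:19][c:24]([c:22](c1)C)-[c:21]1[n:18]([CH2:17]CC)/c(s[cH:23]1)=N/C(c1ccccc1)=O`, compound R, where C21-C24 joins a thiazoline ring carrying a benzoyl imine to a dimethylphenyl ring. Of the four atoms beside the axis of compound R, C23 bears a hydrogen, N18 bears a methylene carbon, C19 bears a hydrogen and C22 bears a methyl group. These molecules differ in more than the groups beside the axis. How do the three barriers rank, and which molecule has the highest climb?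

We follow each molecule along the same path, holding one ring still on the board while the other swings about the axis. We start with the indole of compound P swinging about C8-C3. At the top N4 of compound P faces C2 and C1 faces C6. The twist of one ring against the other of compound P reads 1° at the top, against about 65° at the outset and about 90° at the finish. Where N4 of compound P passes C2, the nearest approach is H7···H2 at 1.94 Å. Before we write any energy, we fix our zero. The measure is gas-phase electronic energy, from the first minimum. We write down a barrier of 6.8 kcal/mol for compound P. A single starting conformer stands behind each barrier. End minus start of compound P comes to 0.9 kcal/mol, and the two count as level.

Now the methylphenyl ring of compound Q swings about N15-C16. At the top C13 of compound Q faces C14 and C10 faces C12. The twist about N15-C16 of compound Q reads 3° at the top, against about 70° at the outset and about 85° at the finish. On the edge where C13 of compound Q faces C14, the closest contact at the top is H11···H14 at 1.89 Å. Beside the first entry we add a barrier of 29.3 kcal/mol for compound Q. The second minimum of compound Q sits 1.8 kcal/mol above the first.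

Then the dimethylphenyl ring of compound R swings about C21-C24. Going through the plane brings N18 of compound R past C19 and C23 past C22. The angle between the two ring planes of compound R is about 75° at the outset, 6° at the top and about 80° at the finish. On the edge where N18 of compound R faces C19, the closest contact at the top is H17···H19 at 1.75 Å. The third entry on the board is a saddle point 14.8 kcal/mol above the start for compound R. The end of compound R lies at 0.7 kcal/mol against the start, which counts as level.

Before we answer, we note the origin of these energies in the margin. The potential aims to copy ωB97M-V in def2-TZVPD. We also note the path we walked on each molecule. A single way over the top was located in each molecule, and others may exist. With all three climbs written out, we return to our question. From the lowest barrier to the highest the order is compound P, compound R, compound Q.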